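Two bonds have to break in `C[c:7]1[n:1][n:3][n:6](-c2ccccc2[N+](=O)[O-])[n:8]1>>C[C:7]#[N+:8][N-:6]c1ccccc1[N+](=O)[O-].[N:1]#[N:3]`: C7-N1 and N6-N3.

The step drawn here, read from left to right, is a loss of dinitrogen from a 2-substituted tetrazole to a nitrile imine.

The reactant's ring has five atoms, one carbon and four nitrogens, and reading round it gives C7, N1, N3, N6, N8, with N8 bonded back to C7. C7 carries a methyl group. N6 carries a phenyl ring, joined through one of that ring's carbons, and the neighbouring carbon of the phenyl ring bears a nitro group. N1 and N3 are bonded to each other between C7 and N6, and neither has a substituent. Cutting C7-N1 and N6-N3 opens the five-membered ring at two places and gives two separate products. One is dinitrogen, made of N1 and N3, with N3-N1 drawn as a triple bond. The other is an open chain of C7, N8 and N6. In that chain, C7 is bonded to the methyl carbon and to N8, and C7-N8 is drawn as a triple bond. N8 carries a formal positive charge. N6 carries a formal negative charge and is bonded to N8 and to the nitro-bearing phenyl ring. In the drawing of this product, C7, N8 and N6 each have two neighbours, and N1 and N3 have one each.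

Nothing was optimised in a solvent model: the gas-phase geometries are kept, and the energy in such a model is computed on them as they are; every barrier here is an electronic energy at B3LYP-D3(BJ)/def2-SVP; the zero of every barrier is the reactant at its lowest located minimum.

For this step the calculation gives a barrier of 36.0 kcal/mol in a conductor-like polarizable continuum model of acetonitrile and of 37.3 kcal/mol in the SMD (solvation model based on density) continuum model of acetonitrile; that makes a shift of +1.3 kcal/mol.

In the class as counted, 274 steps, the same change of model shifts the barrier by +1.1 kcal/mol in the median, and by +0.7 kcal/mol to +1.3 kcal/mol in eight of ten; this step belongs to those counted and lies at the upper edge of that span.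

For a further step that belongs to this class, add 1.1 kcal/mol to the value in the conductor-like model of acetonitrile, and the result estimates that step's barrier in the SMD model of acetonitrile; the margin that goes with the estimate is 0.4 kcal/mol, the span's greatest distance from the median; the margin is as wide as the shift scatters in the class and says nothing of a model's accuracy.

Taking this step as the case, 36.0 kcal/mol plus 1.1 kcal/mol is 37.1 kcal/mol, beside 37.3 kcal/mol computed in the SMD model of acetonitrile, and that leaves 0.2 kcal/mol, inside the margin; the barrier in the conductor-like model of acetonitrile, left as it is, lies 1.3 kcal/mol from the value computed in the SMD model of acetonitrile.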